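What changes in this step, bond by bond, and what is attached to the atoms involved?

Take the groups on the reacting atoms straight from the drawing: `C[C@@H:7]1[S:5][CH:2]=[C:6]1c1cccnc1>>C/[CH:7]=[C:6](\c1cccnc1)[CH:2]=[S:5]`.

As drawn, from left to right, this step is a four-electron ring opening of a 2H-thiete.

The reactant on the left holds a four-membered ring of one sulfur and three carbons, with one carbon-carbon double bond in that ring. The product on the right is an open chain: a thioaldehyde whose carbon chain also holds a carbon-carbon double bond. C6 bears a pyridine ring, joined through the ring carbon meta to the ring nitrogen. C7 bears a methyl group and one hydrogen, and on the left it is a stereocentre with its configuration drawn; on the right that stereocentre is gone. C2 bears one hydrogen, and S5 bears no group of its own. No two atoms that stand apart on the left are newly bonded on the right. S5-C7 breaks. S5-C2 rises to a double bond, and C6-C7 rises to a double bond. C2-C6 drops to a single bond.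

Both levels are run on one set of geometries, from B3LYP-D3(BJ)/def2-SVP; electronic energies in the gas phase are used throughout; each reaction energy is taken between the reactant and the product, each at its lowest located minimum. For this step the calculation gives a reaction energy of -0.9 kcal/mol at M06-2X/def2-TZVP and of -0.4 kcal/mol at ωB97M-V/def2-TZVP: the reaction energy shifts by +0.5 kcal/mol. For this class (106 counted steps), the shift has its median at +1.4 kcal/mol; +0.6 kcal/mol to +2.1 kcal/mol holds eight of ten; among those counted, this step lies under that span. For a further step of this class, its reaction energy at M06-2X/def2-TZVP plus 1.4 kcal/mol stands for the one at ωB97M-V/def2-TZVP, with a margin of 0.8 kcal/mol, as far as that span reaches from the median; such a margin covers the move from one level to the other and says nothing of the error left at the second; in this class the margin exceeds half of the median shift (0.8 kcal/mol against 1.4 kcal/mol): eight of ten counted steps shift the same way, by anything from +0.6 kcal/mol to +2.1 kcal/mol, so the rule gives the direction rather than the size. This step by the rule: -0.9 kcal/mol plus 1.4 kcal/mol comes to 0.5 kcal/mol; the calculation at ωB97M-V/def2-TZVP has -0.4 kcal/mol; the two values lie 0.9 kcal/mol apart, outside the margin; taken over unchanged, the value at M06-2X/def2-TZVP would lie 0.5 kcal/mol from the one at ωB97M-V/def2-TZVP: closer than the rule's estimate.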